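`C[S@:9]([CH2:7][CH3:4])=[N:3]S(=O)(=O)C(F)F`

Find the bonds H4-N3, H4-C4 and C7-S9 in `C[S@:9]([CH2:7][CH3:4])=[N:3]S(=O)(=O)C(F)F>>[CH2:4]=[CH2:7].C[S:9][NH:3]S(=O)(=O)C(F)F`: these are the ones to be made and broken. As drawn, from left to right, this step is a syn elimination of a sulfilimine over five centres, the nitrogen taking the beta hydrogen, giving an alkene and a sulfenamide. What is the starting molecule? S9 is a stereocentre that carries a methyl group, an ethyl group and a double bond to N3. N3 carries a sulfonyl group, and the sulfur of that group bears a difluoromethyl group. Now look along the ethyl group: C7 is the carbon on S9, C4 is the methyl end, and H4 is one of the hydrogens on C4. Beyond these bonds, C4 and C7 carry only hydrogen. What happens to H4? It passes from C4 to N3: H4-C4 breaks and H4-N3 forms. C7-S9 breaks as well, and C4-C7 rises to a double bond, which gives you ethene. And what is the other product? You get the sulfenamide, where S9 has single bonds to a methyl group and to N3.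

Nothing was optimised in a solvent model: the gas-phase geometries are kept, and the energy in such a model is computed on them as they are; barriers are told in electronic energy, at B3LYP-D3(BJ)/def2-SVP; barriers are heights above the reactant at its lowest located minimum. From the gas phase to a conductor-like polarizable continuum model of acetonitrile this step's barrier goes from 25.0 kcal/mol to 29.1 kcal/mol; that makes a shift of +4.1 kcal/mol. Across the 75 steps counted in this class, the median shift of the barrier is +3.2 kcal/mol; eight of ten lie between +1.2 kcal/mol and +4.6 kcal/mol; this step, itself counted, lies within that span. With a further step of the class in view, the barrier in the gas phase plus 3.2 kcal/mol serves as the estimate of the one in the conductor-like model of acetonitrile; the margin that goes with the estimate is 2.0 kcal/mol, the span's greatest distance from the median; the margin takes up the spread of the shift: how near a continuum model comes to a real solvent is another matter; more than half of the median shift is margin here (2.0 kcal/mol of 3.2 kcal/mol): the direction carries to a further step, the size much less so. With this step's own numbers the rule reads 25.0 kcal/mol plus 3.2 kcal/mol, or 28.2 kcal/mol; computed in the conductor-like model of acetonitrile, the barrier is 29.1 kcal/mol, so that 0.9 kcal/mol lies between the two, inside the margin; with nothing added the gap would be 4.1 kcal/mol. On the same geometries the more reliable ωB97M-V/def2-TZVP gives this step a gas-phase barrier of 36.9 kcal/mol.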